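Student: Can you walk me through this reaction along its path?

Tutor: Start with the bonds, and keep the reaction as drawn in front of you: `C=C/[CH:8]=[N+:7](/C)[CH2-:1].C/[CH:2]=[CH:4]/CO>>C=C[C@H:8]1[N:7](C)[CH2:1][C@H:2](C)[C@H:4]1CO`. Two bonds form, C8-C4 and C1-C2, and nothing is drawn as breaking outright. C8-N7 drops to a single bond. C4-C2 drops to a single bond.

Now read the two partners one at a time. In `C=C/[CH:8]=[N+:7](/C)[CH2-:1]` the chain runs from C1, a methylene end with a formal negative charge, through N7, which carries a methyl group and a formal positive charge, to C8, which is joined to N7 by a double bond and carries a vinyl group. In `C/[CH:2]=[CH:4]/CO` the double bond joins C2, which carries a methyl group, to C4, which carries a hydroxymethyl group. So C1 has to meet C2, and C8 has to meet C4. The product `C=C[C@@H]1[C@H](CO)[C@@H](C)CN1C` holds a five-membered ring of four carbons and one nitrogen. The double bond of the vinyl group is drawn alike on both sides.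

As drawn, from left to right, this step is a 1,3-dipolar cycloaddition of an azomethine ylide to an alkene.

The transition state in the calculation is the endo one, with the methyl group on the alkene as the reference.

Two conventions come next, and then we walk the path. Unless something else is named, an energy here is an electronic energy at B3LYP-D3(BJ)/def2-SVP in the gas phase and a barrier is counted from the complex of the two partners. By bond order is meant the Wiberg bond order in the IAO basis, by charge the IAO charge. The path has a single stage.

In the computed path, look at C8-C4 and C1-C2: once 3% of the stretch of the path in which the bonds change lies behind, the electronic energy at B3LYP-D3(BJ)/def2-SVP in the gas phase has come to 4.5 kcal/mol above the complex of the two partners; C8-C4 measures 2.96 Å (bond order 0.05), C1-C2 measures 2.73 Å (0.07).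

Where does the transition state lie? The transition state is reached at 35% of the stretch of the path in which the bonds change.

How high does the energy stand there? The calculation gives a barrier that comes to 9.6 kcal/mol above the complex of the two partners, in electronic energy at B3LYP-D3(BJ)/def2-SVP in the gas phase. Beside it stands a barrier that comes to 11.2 kcal/mol above the complex of the two partners, in electronic energy at ωB97M-V/def2-TZVP//B3LYP-D3(BJ)/def2-SVP in the gas phase.

How far have the bond changes come there? Judged by how far the bond changes have come at the transition state, 28% on average (under 40% early, over 60% late), the transition state is early; the per cent of the stretch says where it lies on the way, which is another measure.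

Then look again at C8-C4 and C1-C2 in the computed path: once 97% of the stretch of the path in which the bonds change lies behind, the electronic energy at B3LYP-D3(BJ)/def2-SVP in the gas phase has come to 34.2 kcal/mol below the complex of the two partners; C8-C4 measures 1.80 Å (bond order 0.86), C1-C2 measures 1.56 Å (0.96).

From the point at 97% of that stretch the energy has 15.7 kcal/mol yet to fall to the minimum at the product end of the path. The step carries a reaction energy of -49.9 kcal/mol between the minima at the two ends of the path, in electronic energy at B3LYP-D3(BJ)/def2-SVP in the gas phase. For steps of this kind the more reliable ωB97M-V/def2-TZVP puts the reaction energy about 9 kcal/mol lower than B3LYP-D3(BJ)/def2-SVP does, which would make it about -59 kcal/mol for this step.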